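`[Pd+:5]([c:3]1ccc(Oc2ccc(/C=N/NC(N)=O)cc2)cc1)(<-[P:6](C1CCCCC1)(C1CCCCC1)C1CCCCC1)<-[OH:4][B-:2](O)(O)[c:1]1ccc(F)cc1`

Next to the metal, Pd5 holds an aryl ring through C3, a phosphorus donor through P6, and a hydroxyl oxygen, O4, that also belongs to a boronate. The ring at C3 runs out through an ether oxygen to another benzene ring, and that ring carries a semicarbazone chain at its far end, a long way from the metal and untouched in this step. Here is the step, worth reading slowly: `[Pd+:5]([c:3]1ccc(Oc2ccc(/C=N/NC(N)=O)cc2)cc1)(<-[P:6](C1CCCCC1)(C1CCCCC1)C1CCCCC1)<-[OH:4][B-:2](O)(O)[c:1]1ccc(F)cc1>>[Pd:5]([c:3]1ccc(Oc2ccc(/C=N/NC(N)=O)cc2)cc1)(<-[P:6](C1CCCCC1)(C1CCCCC1)C1CCCCC1)([c:1]1ccc(F)cc1)<-[OH:4][B:2](O)O`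

The step is a transmetalation, in which an aryl group moves from boron to palladium. On the boron side, B2 carries a fluorophenyl ring through C1, the bridging O4, and a pair of further hydroxyl groups. The drawing puts a negative charge on B2 and a positive charge on Pd5. After the arrow both charges are gone, and O4 remains on the metal as part of a neutral boric acid. Note to self: the fluorophenyl ring is the traveller. C1 leaves B2 for Pd5. P6 belongs to tricyclohexylphosphine.

The drawing leaves the shape open, and that gives me some questions. Which partner sits across from which on the metal as the ring crosses over? Around Pd5, C1 faces P6 and O4 faces C3 at the saddle point. How far along is the transfer at the saddle point? At the saddle point Pd5-C1 comes to 2.16 Å; it is 2.33 Å at the start and 2.03 Å at the end. At the start C1-B2 is 1.65 Å, at the saddle point 2.02 Å. What is happening at the boron end meanwhile? The total of the angles between the oxygens at B2 reads 343° at the saddle point, against 329° at the start and 360° at the end. B2-O4 reads 1.48 Å at the saddle point, against 1.57 Å at the start and 1.40 Å at the end. Does the aryl ring already on the metal take part? Pd5-C3 stays at 1.98 Å throughout. The angle C3-Pd5-C1 goes from 105° at the start to 89° at the saddle point and to 84° at the end. And the phosphine arm? At the start Pd5-P6 is 2.26 Å, at the saddle point 2.31 Å, at the end 2.40 Å.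

Now the energies. Energies are electronic, for the gas phase, and a barrier counts from the starting minimum. Behind the numbers is a neural network potential, OrbMol v2, built to match ωB97M-V/def2-TZVPD; only one starting conformer was followed. The step costs a 10.9 kcal/mol barrier. The profile also carries a return barrier of 14.5 kcal/mol. The second minimum sits 3.6 kcal/mol below the first. A caveat for these notes follows. The other arrangement of the groups round palladium was not computed.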